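In the reactant `O=[S@:1](c1c(F)c(F)c(F)c(F)c1F)[O:2][CH2:4][CH:7]=[CH2:9]`, S1 carries three groups as drawn: a pentafluorophenyl ring bonded through carbon, an oxygen joined by a double bond, and O2, joined by a single bond. O2 links S1 to the allyl chain at C4, a methylene carbon, and C4 is bonded to C7, the one carbon of the chain that bears a single hydrogen. C7 is joined by a double bond to C9, a methylene end with two hydrogens. The product is `O=[S@@:1](c1c(F)c(F)c(F)c(F)c1F)([CH2:9][CH:7]=[CH2:4])=[O:2]`. As drawn, from left to right, this step is a [2,3] rearrangement of an allyl sulfinate to an allyl sulfone. C9-S1 forms between the alkene end of the chain and sulfur, and C4-O2 breaks. C7-C4 rises to a double bond and C9-C7 drops to a single bond, which places the alkene between C7 and C4 in the product, with C4 as its methylene end. O2-S1 rises to a double bond. O2, a bridge between S1 and C4 in the reactant, is bonded to S1 alone in the product. S1 has three neighbouring atoms in the reactant and four in the product: two oxygens, the ring carbon and C9. At the saddle point the reacting atoms S1, O2, C4, C7 and C9 form a ring of five atoms. No structure was relaxed in a solvent model: each such model acts on the gas-phase geometries as they are; all barriers rest on electronic energies from B3LYP-D3(BJ)/def2-SVP; a barrier is counted from the reactant at its lowest located minimum. This step's barrier stands at 33.7 kcal/mol in a conductor-like polarizable continuum model of acetonitrile and at 34.2 kcal/mol in the SMD (solvation model based on density) continuum model of acetonitrile; the shift with the change of model is +0.5 kcal/mol. Across the 96 steps counted in this class, the shifts centre on a median of +0.5 kcal/mol, with eight of ten inside +0.3 kcal/mol to +0.9 kcal/mol; this step is one of the counted; it lies within that span. Turning to a further step of this class, the class's rule gives that step's barrier in the SMD model of acetonitrile as the one in the conductor-like model of acetonitrile plus 0.5 kcal/mol; the margin on that is 0.4 kcal/mol, the farthest that the span runs from its median; the margin speaks of the shift alone and leaves open whether either model is right; the margin of this class is larger than half of its median shift (0.4 kcal/mol against 0.5 kcal/mol): in eight of ten counted steps the barrier shifts the same way, by +0.3 kcal/mol at one end and +0.9 kcal/mol at the other. Put to this step, the rule gives 33.7 kcal/mol plus 0.5 kcal/mol, or 34.2 kcal/mol: to the tenth the barrier computed in the SMD model of acetonitrile; with nothing added the gap would be 0.5 kcal/mol.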